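Question: which bonds change in `c1cc(C[S:2][O:5][CH2:8][C:6]#[CH:1])ccn1>>c1cc(C[S@@:2]([CH:1]=[C:6]=[CH2:8])=[O:5])ccn1`, and what sits at the reacting atoms of this step?

On the left, S2 carries a methylene group that ties it to the pyridine ring at the carbon para to the ring nitrogen. O5 links S2 to C8, a methylene carbon bearing the alkyne. C6 is the inner alkyne carbon, joined to C8, and C1 is the terminal alkyne carbon with its one hydrogen.

The step drawn here, read from left to right, is a [2,3]-sigmatropic rearrangement of a propargylic sulfenate to an allenyl sulfoxide.

On the right, S2 has three neighbours: the same methylene group, O5 and C1. C1 keeps its one hydrogen, C6 is the central allene carbon, and C8 is a terminal methylene carbon. The product is drawn with a defined configuration at S2. C1-S2 forms, joining the terminal alkyne carbon to sulfur. C8-O5 breaks, and O5 ends bound to S2 alone. O5-S2 rises to a double bond. C6-C8 rises to a double bond, and C1-C6, a triple bond on the left, is a double bond on the right. At the transition state, S2, O5, C8, C6 and C1 form a ring of five atoms.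

The energies are electronic, in the gas phase; each reaction energy is taken between the reactant and the product, each at its lowest located minimum; both levels are run on one set of geometries, from B3LYP-D3(BJ)/def2-SVP. The reaction energy of this step is 2.2 kcal/mol at B3LYP-D3(BJ)/def2-SVP, -9.3 kcal/mol at B3LYP-D3(BJ)/def2-TZVP, a shift of -11.5 kcal/mol; the reaction energy's sign turns between the two levels. For this class (89 counted steps), shifts run from -12.8 kcal/mol to -11.3 kcal/mol in eight cases of ten, with a median of -11.8 kcal/mol; among those counted, this step lies inside that span. With a further step of this class in hand, the estimate of the reaction energy at B3LYP-D3(BJ)/def2-TZVP is the value at B3LYP-D3(BJ)/def2-SVP less 11.8 kcal/mol, with a margin of 1.0 kcal/mol, as far as that span reaches from the median; what the margin covers is the shift's spread among the counted steps, not the error of either level. On this step: 2.2 kcal/mol less 11.8 kcal/mol gives -9.6 kcal/mol, where B3LYP-D3(BJ)/def2-TZVP gives -9.3 kcal/mol, a gap of 0.3 kcal/mol, inside the margin.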